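The bonds to make and break in this step carry their labels on the drawing: `COc1cccc([C:7]#[N+:4][CH-:3]/[C:9](C)=[N:2]/C)c1>>COc1cccc(-[c:7]2[n:2](C)[c:9](C)[cH:3][n:4]2)c1`. C7-N2 forms, and it is the one new bond. C7-N4 drops to a double bond, C9-N2 drops to a single bond, and C3-C9 rises to a double bond. No bond is lost outright, and no hydrogen moves. So the whole job is one closure plus a reshuffle of bond orders along a chain that is already there.

Read the reactant from the aryl end. C7 carries the aryl ring, with its methoxy group meta to the link, and C7 is triply bonded to N4. N4 bears the formal plus charge and is singly bonded to C3. C3 holds one hydrogen and the formal minus charge. C3 is singly bonded to C9, which carries a methyl group and is double bonded to N2, and N2 carries the other methyl group. That makes a chain of five heavy atoms, C7, N4, C3, C9, N2, with C7 and N2 at its ends. Joining those ends is what C7-N2 does.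

Now the product. Its new ring holds five atoms, three carbons and two nitrogens, and the compound is an imidazole. C7 keeps the aryl ring and now sits between N2 and N4. N2 is bonded to C7, C9 and its methyl group. N4 has two neighbours, C7 and C3, and bears no substituent. C9 keeps its methyl group and C3 its hydrogen. The formal charges of the reactant are gone: the product is drawn neutral at every atom. Reactant and product have the same atoms, so this is an isomerisation. The aryl ring and the methoxy group hold no labelled atom.

How high is the barrier to this closure?

Each number in a solvent rests on single points at the gas-phase geometries, in electronic energy at B3LYP-D3(BJ)/def2-SVP, and is set against the gas phase; the barrier is counted from the minimum at the reactant end of the path; up to 0.5 kcal/mol counts as about the same. In the calculation, this closure has a barrier of 1.3 kcal/mol in the gas phase. With the conductor-like model, acetonitrile raises the barrier by 0.6 kcal/mol; toluene raises it by 0.3 kcal/mol: the second counts as about the same as in the gas phase. With SMD, acetonitrile raises the barrier by 0.8 kcal/mol; toluene raises it by 0.6 kcal/mol. Which of the two continuum models is used, the conductor-like one or SMD, moves the barrier by no more than 0.5 kcal/mol for either solvent. By charge is meant the IAO charge. The labelled atoms are C7, N4, C3, C9 and N2, the five chain atoms of the reactant as drawn, and the bonds that change at them are C7-N2, C3-C9, C7-N4 and C9-N2. At the transition state the labelled atoms bear 0.17 e more charge, signs aside, than at the reactant end of the path. In every 100 steps computed alike whose labelled atoms bear over 0.10 e more charge, signs aside, at the transition state, acetonitrile in the conductor-like model lowers the barrier in 62, raises it in 17 and leaves it about the same in 21: this step belongs to the 17 with the higher barrier; in SMD acetonitrile raises this step's barrier.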